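`Cc1ccc([C:5]2=[CH:6][C@@H:7]([SiH3:3])[CH:4]=[CH:8]2)cc1`

Si3-C4 and Si3-C7 are the two bonds to look at in `Cc1ccc([C:5]2=[CH:6][C@@H:7]([SiH3:3])[CH:4]=[CH:8]2)cc1>>Cc1ccc([C:5]2=[CH:8][C@H:4]([SiH3:3])[CH:7]=[CH:6]2)cc1`. The step drawn here, read from left to right, is a [1,5]-sigmatropic shift of a silyl group around a cyclopentadiene ring.

Take the left-hand structure. It has a five-membered carbon ring, and walking round it gives C5, C6, C7, C4, C8 and back to C5. The drawn double bonds are C5-C6 and C4-C8. C7 is the one ring carbon with four single bonds: it holds C6, C4, a hydrogen and the silyl group, whose silicon is Si3 and carries three hydrogens. C6, C4 and C8 each carry one hydrogen. C5 carries no hydrogen; its substituent is a para-tolyl group, a benzene ring with a methyl group opposite the point of attachment.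

Now the bookkeeping. Si3-C7 breaks and Si3-C4 forms, so one bond is lost, one is made, and the silyl group ends up on a ring neighbour of its old carbon. C4 and C7 are directly bonded on both sides of the arrow. The double bonds have to move as well. C7-C6 rises to a double bond and C8-C5 rises to a double bond, while C4-C8 drops to a single bond and C5-C6 drops to a single bond. In the right-hand structure C4 is the ring carbon with four single bonds, holding C8, C7, a hydrogen and the silyl group.

The substituents at the reacting atoms are easy to list. C4 and C7, the two carbons that trade the silicon, each bear one hydrogen. The silicon bears hydrogens alone. The para-tolyl group stands on C5, which is bonded to neither C4 nor C7: C6 lies between C5 and C7, and C8 lies between C5 and C4. Both ring bonds of C5, C5-C6 and C8-C5, are among the bonds that change. With the atom labels taken away, the two structures have the same connections, with the aryl-bearing carbon two ring bonds from the silyl-bearing carbon on each side, and the drawings differ in the handedness at the silyl-bearing carbon.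

How far a bond has come means the share that it has made of its change in Wiberg bond order between the path's two ends; energies are electronic, at B3LYP-D3(BJ)/def2-SVP, in the gas phase, counted from the minimum at the reactant end of the path. 14.4 kcal/mol is the barrier, -0.1 kcal/mol the reaction energy. At the saddle point Si3-C4 measures 2.16 Å (bond order 0.43) and Si3-C7 measures 2.16 Å (bond order 0.43). There the two forming and breaking bonds have come 50% of their way on the mean; in its class, 152 steps computed alike, the median is 51% and eight of ten lie between 49% and 54%: this step lies at the lower edge of that span. Cut in two at their median reaction energy, +1.4 kcal/mol, these steps part so: the half with the lower reaction energies has its saddle points at a median of 50%, the other half at 52%: in this class the bonds have come less far at the saddle points of the steps with the lower reaction energies; this step is of the half with the lower reaction energies. Three classes computed alike, in the order of their median reaction energies, each with that median and with the median of how far the bonds have come at its saddle points: 158 steps of the kind a 1,3-dipolar cycloaddition of an azimine to an alkyne: -51.5 kcal/mol, 30%; 32 steps of the kind a cycloreversion of a primary ozonide to a carbonyl oxide and a carbonyl compound: -10.1 kcal/mol, 54%; this step's own class, 152 steps: +1.4 kcal/mol, 51%.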